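What sits at the reacting atoms of `C[C:8]#[N+:6][CH2-:3].C[C:4]#[C:2]c1ccco1>>C[C:8]1=[N:6][CH2:3][C:2](c2ccco2)=[C:4]1C`? The first molecule, `[CH2-:3][N+:6]#[C:8]C`, holds a chain that runs C8, N6, C3. C8 carries a methyl group and is joined to N6 by a triple bond. N6 has the formal positive charge and carries no group of its own. C3 is a methylene end with the formal negative charge, and its two hydrogens are all it carries beside N6.

The second molecule, `C[C:4]#[C:2]c1ccco1`, has a triple bond between C4 and C2. C4 carries a methyl group. C2 carries a furan ring, attached through the ring carbon next to the oxygen. So three of the four reacting carbons carry a carbon group, and C3 carries none.

The step drawn here, read from left to right, is a 1,3-dipolar cycloaddition of a nitrile ylide to an alkyne.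

Which atoms meet? The two ends of the chain, C8 and C3, each take up one carbon of the triple bond of the second molecule. Two bonds form: C8-C4 and C3-C2. The pairing is plain from the product, `C[C:8]1=[N:6][CH2:3][C:2](c2ccco2)=[C:4]1C`, whose new ring has five members. Going round that ring, one passes C8, N6, C3, C2 and C4, and then returns to C8.

What becomes of the multiple bonds? C4-C2, a triple bond on the left, is drawn as a double bond on the right, inside the new ring. The triple bond between C8 and N6 is likewise drawn as a double bond in the product. The link between N6 and C3 is drawn single on both sides of the arrow, and the product carries no formal charge on either atom.

Where do the groups end up? C8 and C4 each keep their methyl group, and the new bond makes these two carbons neighbours in the ring. C2 keeps the furan ring and stands next to C3. C3 is still a methylene, now lying between N6 and C2. The furan ring is drawn the same on both sides of the arrow.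

At B3LYP-D3(BJ)/def2-SVP in the gas phase: electronic energies, counted from the complex of the two partners; a bond's progress is the share made of its change in Wiberg bond order between the path's two ends. 11.3 kcal/mol up to the saddle point, -88.1 kcal/mol from end to end of the path. The saddle point has C8-C4 at 2.44 Å (bond order 0.20) and C3-C2 at 2.58 Å (bond order 0.17).

The 94 steps of its class, computed alike, have a median of 18% for how far the two forming bonds have come at the saddle point, and eight of ten lie between 15% and 20%; here it is 17% on the mean: this step lies inside that span. Up to a reaction energy of -88.7 kcal/mol, their median, these steps make up the more downhill half, with saddle points at a median of 17%; the other half at 19%: in this class the bonds have come less far at the saddle points of the more downhill steps; this step is of the less downhill half. Three classes computed alike, in the order of their median reaction energies, each with that median and with the median of how far the bonds have come at its saddle points: this step's own class, 94 steps: -88.7 kcal/mol, 18%; 2,132 steps of the kind a Claisen-type [3,3]-sigmatropic rearrangement of an allyl vinyl or allyl aryl ether, sulfide or amine: -16.3 kcal/mol, 44%; 218 steps of the kind a [1,5]-sigmatropic shift of a silyl group around a cyclopentadiene ring: +1.8 kcal/mol, 51%. Eight of ten or more of the steps of this step's class keep within 3 points of its median; allow for as much on a next step of the class; less far the more downhill that next step is.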